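How far does the barrier of the step `CC[N+:1](=[CH2:4])[O-:3].FC(F)[C:2](C1CC1)=[O:6]>>CC[N:1]1[CH2:4][O:6][C@:2](C(F)F)(C2CC2)[O:3]1` differ from one level of theory to the next?

Two bonds have to be made: C4-O6 joins the methylene end C4 of `[CH2:4]=[N+:1]([O-:3])CC` to the carbonyl oxygen O6 of `[O:6]=[C:2](C(F)F)C1CC1`, and O3-C2 joins the negatively charged oxygen O3 to the carbonyl carbon C2. As drawn, no bond is broken outright: C4-N1 drops to a single bond, and O6-C2 drops to a single bond. N1 carries the ethyl group and, in the reactant, a formal positive charge, while O3 carries a formal negative charge; both atoms are neutral as drawn in `CC[N:1]1[CH2:4][O:6][C@:2](C(F)F)(C2CC2)[O:3]1`. C2 carries the difluoromethyl group and the cyclopropyl ring, and it keeps both. In the product, N1, C4, O6, C2 and O3 stand in a ring of five atoms.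

The step drawn here, read from left to right, is a 1,3-dipolar cycloaddition of a nitrone to a carbonyl group.

The saddle point of this step is exo, and the reacting atoms form a ring of five atoms in it. That saddle point and the minima on both sides were optimised at B3LYP-D3(BJ)/def2-SVP in the gas phase. The levels B3LYP/def2-SVP and ωB97X-D/def2-TZVP enter as single points on those structures. Three questions are open. What does the dispersion term do to the barrier? What does the change to ωB97X-D/def2-TZVP do to it? And how high is the barrier at each level?

For the energies of this answer, barriers are counted from the separated molecules; unless something else is named they are given in electronic energy, in the gas phase, at B3LYP-D3(BJ)/def2-SVP. Take the dispersion term to begin with: at B3LYP-D3(BJ)/def2-SVP, in electronic energy, the D3(BJ) dispersion term lowers the barrier, counted from the separated molecules, by 7.0 kcal/mol. For the remaining level, in electronic energy in the gas phase, the change from B3LYP-D3(BJ)/def2-SVP to ωB97X-D/def2-TZVP//B3LYP-D3(BJ)/def2-SVP raises the barrier, counted from the separated molecules, by 5.6 kcal/mol.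

Now the barriers themselves, in the same order of levels. The calculation gives a barrier in electronic energy above the separated molecules at B3LYP-D3(BJ)/def2-SVP in the gas phase that comes to 2.9 kcal/mol. On the same structures there then stands a barrier in electronic energy above the separated molecules at B3LYP/def2-SVP//B3LYP-D3(BJ)/def2-SVP in the gas phase that comes to 9.9 kcal/mol. The last of the three levels yields a barrier in electronic energy above the separated molecules at ωB97X-D/def2-TZVP//B3LYP-D3(BJ)/def2-SVP in the gas phase that comes to 8.5 kcal/mol.

What separates the two ends of the step, once both new bonds are closed? In the same order of levels, the step comes out with a reaction energy of -17.4 kcal/mol in electronic energy between the separate, relaxed molecules of the two sides at B3LYP-D3(BJ)/def2-SVP in the gas phase. Next comes a reaction energy of -10.4 kcal/mol in electronic energy between the separate, relaxed molecules of the two sides at B3LYP/def2-SVP//B3LYP-D3(BJ)/def2-SVP in the gas phase. The list ends with a reaction energy of -15.7 kcal/mol in electronic energy between the separate, relaxed molecules of the two sides at ωB97X-D/def2-TZVP//B3LYP-D3(BJ)/def2-SVP in the gas phase.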